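Which bond gives way first when this azide loses dinitrogen, and how high is the climb?

Let's start with the drawing: `N#Cc1cccc[c:4]1[C:1](=O)[N:5]=[N+:6]=[N-:9]>>N#Cc1cccc[c:4]1[N:5]=[C:1]=O.[N:6]#[N:9]`. C1 is a carbonyl carbon. On one side it holds the azide chain through N5, with N6 and N9 further out along that chain. On the other side it is joined to C4, a carbon of the benzene ring. A cyano group stands on the ring carbon right next to C4.

The step drawn here, read from left to right, is a Curtius rearrangement.

Now compare the two sides of the drawing. One bond forms and two break: C4-N5 forms, C4-C1 breaks, and N5-N6 breaks. C1-N5 rises to a double bond, N6-N9 rises to a triple bond, and N6 and N9 leave as a separate molecule. So the ring carbon C4 exchanges C1 for N5 as its neighbour.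

That leaves several open questions. Does the path stop at an intermediate on the way? If it passes through a saddle point, how far has each bond come there? Does the loss of dinitrogen run ahead of the shift of the ring?

Take the first one: the path has a single stage. The saddle point on this path has a single imaginary frequency of 575i cm-1, and its optimised structure has lengths of 2.10 Å for C4-N5 and 1.57 Å for C4-C1 and 1.78 Å for N5-N6 at the transition state. Set those lengths beside the starting structure, with a C4-C1 distance of 1.50 Å at the reactant end of the path and an N5-N6 distance of 1.24 Å.

For progress we need a measure, and here charges are IAO charges and bond orders are Wiberg bond orders in the IAO basis, at B3LYP-D3(BJ)/def2-SVP. On that measure, N5-N6 stands at 65% of its change in bond order at the transition state. For the ring carbon's two bonds, C4-N5 stands at 16% of its change in bond order, and C4-C1 stands at 22% of its change in bond order. Of the two breaking bonds, the bond order of C4-C1 at the transition state, 0.79, is larger than that of N5-N6, 0.50. As for the sequence, along the path C4-N5 lags behind N5-N6, and along the path C4-C1 lags behind N5-N6. What moves in the imaginary mode? Of the stretching of the three forming and breaking bonds in the imaginary mode, N5-N6 makes up 68%.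

Where does this point lie between reactant and product? The three forming and breaking bonds have made 35% of their change in bond order on average at the transition state, and the transition state is early.

That brings us to the energy, and unless the sentence names something else, read every energy as electronic energy at ωB97X-D/def2-TZVP on geometries from B3LYP-D3(BJ)/def2-SVP in the gas phase and every barrier as measured from the reactant at its lowest located minimum. The calculation places the saddle point at a 33.7 kcal/mol barrier above the reactant at its lowest located minimum, in electronic energy at ωB97X-D/def2-TZVP//B3LYP-D3(BJ)/def2-SVP in the gas phase. Where does the step end? It closes with a reaction energy that comes to -55.3 kcal/mol between the separate, relaxed molecules of the two sides, in electronic energy at ωB97X-D/def2-TZVP//B3LYP-D3(BJ)/def2-SVP in the gas phase.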